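A: On seeing `CC1(N)CCC1=O`, the forecaster thought of a four-membered ring that splits across two opposite ring bonds. The whole step is `C[C:8]1(N)[C:4](=O)[CH2:6][CH2:1]1>>C[C:8](N)=[CH2:1].O=[C:4]=[CH2:6]`.

B: Read me the bonds off the drawing.

A: C8-C4 breaks and C1-C6 breaks. C8-C1 rises to a double bond in `[CH2:1]=[C:8](C)N`, and C6-C4 rises to a double bond in `[CH2:6]=[C:4]=O`. C8 carries a methyl group and an amino group. C4 is the carbonyl carbon. C1 and C6 are the two methylene carbons of the ring.

B: What did the forecaster build on those groups?

A: The forecaster reasoned that the bond between the substituted carbon and the carbonyl carbon would stretch while the other waited. It reasoned that the amino and methyl groups should steady a developing electron deficiency at the carbon they sit on. The forecaster argued that the electron excess on the other side could spread toward the carbonyl oxygen. The bond between the two methylene carbons was expected to have no such help, so it should be only partly stretched at the saddle point.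

B: And the barrier?

A: The forecaster thought that weakening two carbon-carbon single bonds at once would be costly in a ring without substituents. It reasoned that the push and pull of the groups should bring the cost down. The forecaster judged that the cleavage would still be expensive, since the second bond should give little back.

B: Where on the path did it put the saddle point?

A: The forecaster reasoned that one bond would be well along and the other only partly, so the transition state should be central.

B: Then the calculation. Geometry before energy, please.

A: Both ring bonds start alike: the calculation gives a C8-C4 distance of 1.55 Å at the reactant end of the path and a C1-C6 distance of 1.55 Å. At the saddle point it finds 1.77 Å for C8-C4 and 2.36 Å for C1-C6 at the transition state.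

B: Do the bond orders speak the same way as the lengths? Say what you mean by the term.

A: Here by bond order is meant the Wiberg bond order in the IAO basis, by charge the IAO charge, at B3LYP-D3(BJ)/def2-SVP. By that count, the bond order of C8-C4 at the transition state, 0.58, is larger than that of C1-C6, 0.39. As shares of the whole change, C8-C4 has made 36% of its change in bond order at the transition state, and C1-C6 has made 61% of its change in bond order.

B: How do the two average out?

A: According to the calculation, the two breaking bonds have made 48% of their change in bond order on average. It also gives a synchronicity of 0.73 at the transition state, and the path runs in one stage.

B: What of the charges on the substituted carbon and on C6?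

A: The calculation gives C8 with a charge of 0.09 e at the reactant end of the path and C8 with a charge of 0.11 e at the transition state. For the methylene carbon next to the carbonyl group it gives C6 with a charge of -0.32 e at the reactant end of the path and C6 with a charge of -0.38 e at the transition state.

B: Now the energy. State the convention.

A: For the energies, barriers are counted from the minimum at the reactant end of the path; unless something else is named they are given in electronic energy, in the gas phase, at ωB97M-V/def2-TZVP//B3LYP-D3(BJ)/def2-SVP. The calculation gives a barrier of 55.7 kcal/mol in electronic energy above the minimum at the reactant end of the path at ωB97M-V/def2-TZVP//B3LYP-D3(BJ)/def2-SVP in the gas phase. For the step as a whole it gives a reaction energy of 17.4 kcal/mol in electronic energy between the minima at the two ends of the path at ωB97M-V/def2-TZVP//B3LYP-D3(BJ)/def2-SVP in the gas phase.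

B: Take the items one at a time. The bond at the substituted carbon?

A: On that length, the blind forecast of 2.35 Å for C8-C4 at the transition state came out 0.58 Å too long.

B: The methylene bond?

A: On that one, the forecast of 1.95 Å for C1-C6 came out 0.41 Å too short.

B: The position of the saddle point?

A: On the position, the blind forecast that the transition state would be central holds: the transition state is central.

B: And the height?

A: On the barrier, the blind forecast of 36.0 kcal/mol for the barrier in electronic energy above the minimum at the reactant end of the path at ωB97M-V/def2-TZVP//B3LYP-D3(BJ)/def2-SVP in the gas phase came out 19.7 kcal/mol too low.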